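`C[C@H:6]1[CH:3]=[C:1](c2ccc([N+](=O)[O-])cc2)[CH2:5][C:4]1=[O:9]`

Take C6-C4 and C5-C4 in the reaction `C[C@H:6]1[CH:3]=[C:1](c2ccc([N+](=O)[O-])cc2)[CH2:5][C:4]1=[O:9]>>C/[CH:6]=[CH:3]/[C:1](c1ccc([N+](=O)[O-])cc1)=[CH2:5].[C-:4]#[O+:9]`: these are the two bonds to break, and no bond forms between atoms that were apart.

The step drawn here, read from left to right, is a cheletropic loss of carbon monoxide from a cyclic ketone to a diene.

What is the reactant? It is a five-membered ring of C4, C6, C3, C1 and C5. C4 is the ketone carbon and carries O9 as its carbonyl oxygen. C4 has two ring neighbours, C6 on one side and C5 on the other, and these are the two atoms it has to part from.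

What sits at the reacting atoms? C6 is a stereocentre, drawn with a defined configuration, and bears a methyl group and a hydrogen. C5 is a methylene group. C3 bears one hydrogen. C1 bears a phenyl ring with a nitro group para to C1, and C3 and C1 share the one carbon-carbon double bond of the ring.

How do the remaining bonds change? C3-C1 drops to a single bond, while C6-C3 and C1-C5 each rise to a double bond. C4-O9 is double in the ketone and is drawn triple in the carbon monoxide that leaves, with a formal negative charge on C4 and a formal positive charge on O9.

What is new in the organic product? The ring is gone, and an open chain runs from C6 through C3 and C1 to C5. The stereocentre at C6 has given way to a double bond drawn trans, and C5 is now a methylene end.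

Electronic energies in the gas phase, barriers from the reactant at its lowest located minimum; both levels on geometries from B3LYP-D3(BJ)/def2-SVP. Between M06-2X/def2-TZVP and ωB97M-V/def2-TZVP this step's barrier moves by +2.2 kcal/mol: from 52.3 kcal/mol to 54.5 kcal/mol. The 378 steps of its class computed alike show +2.4 kcal/mol in the median for that change, eight of ten between +2.0 kcal/mol and +2.7 kcal/mol: this step lies inside that span. Add the class's median to a barrier at M06-2X/def2-TZVP: in eight of ten or more of these steps the sum lay within 0.4 kcal/mol of the barrier at ωB97M-V/def2-TZVP; on a next step of the class allow for as much. On this step itself 52.3 kcal/mol with the median added gives 54.7 kcal/mol, 0.2 kcal/mol from the 54.5 kcal/mol at ωB97M-V/def2-TZVP: within that allowance.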